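`CC(=O)/[CH:1]=[N+:5](/C)[O-:6].CC(C)(C)[C:9]#[CH:3]`

What is the barrier of this nitrone-alkyne step, and how does its number change with the way it is counted?

C1 carries an acetyl group and one hydrogen and is double-bonded to N5, which carries a methyl group and O6 and bears the formal positive charge, while O6 bears the formal negative charge. C9 carries a tert-butyl group, C3 carries one hydrogen, and a triple bond joins the two. The step is drawn as `CC(=O)/[CH:1]=[N+:5](/C)[O-:6].CC(C)(C)[C:9]#[CH:3]>>CC(=O)[C@@H:1]1[N:5](C)[O:6][C:9](C(C)(C)C)=[CH:3]1`. As drawn, from left to right, this step is a 1,3-dipolar cycloaddition of a nitrone to an alkyne. The new bonds are C1-C3 and O6-C9, and they close a ring of five atoms. C1-N5 drops to a single bond, and C3-C9 stands as a double bond in the product.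

The forecaster reasoned that a triple bond is a stiff partner and that the linear alkyne would pay for real distortion as the new bonds form. It expected conjugation through the acetyl carbonyl to ease the transition state somewhat. The forecaster thought the reaction energy should be strongly negative, with two new single bonds gained for one alkyne pi bond and the delocalized pi system of the nitrone. Lost conjugation of the acetyl group would be a small offset.

To put a number on the step, unless something else is named, barriers are counted from the separated molecules and given in electronic energy, in the gas phase, at ωB97M-V/def2-TZVP//B3LYP-D3(BJ)/def2-SVP. The starting point is the bare electronic energy, where the calculation gives a 10.4 kcal/mol barrier at ωB97M-V/def2-TZVP//B3LYP-D3(BJ)/def2-SVP in the gas phase, in electronic energy, above the separated molecules. As to that height, the blind forecast of 15.0 kcal/mol for the barrier in electronic energy above the separated molecules at ωB97M-V/def2-TZVP//B3LYP-D3(BJ)/def2-SVP in the gas phase turned out 4.6 kcal/mol too high.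

Next comes an 11.2 kcal/mol barrier at ωB97M-V/def2-TZVP//B3LYP-D3(BJ)/def2-SVP in the gas phase, in electronic energy with zero-point energy, above the separated molecules. Enthalpy brings a 10.8 kcal/mol barrier at ωB97M-V/def2-TZVP//B3LYP-D3(BJ)/def2-SVP in the gas phase, in enthalpy, above the separated molecules. Free energy gives a 23.8 kcal/mol barrier at ωB97M-V/def2-TZVP//B3LYP-D3(BJ)/def2-SVP in the gas phase, in free energy (harmonic, 1 atm), above the separated molecules. The treatment of the low modes turns this into a 24.4 kcal/mol barrier at ωB97M-V/def2-TZVP//B3LYP-D3(BJ)/def2-SVP in the gas phase, in free energy (low modes after Grimme, 1 atm), above the separated molecules.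

A standard state is the reference amount at which a free energy is quoted, a fixed pressure for a gas and a fixed concentration for a dissolved species. The change of standard state gives a 21.9 kcal/mol barrier at ωB97M-V/def2-TZVP//B3LYP-D3(BJ)/def2-SVP in the gas phase, in free energy (harmonic, 1 M), above the separated molecules. With the low modes treated as well, the step has a 22.5 kcal/mol barrier at ωB97M-V/def2-TZVP//B3LYP-D3(BJ)/def2-SVP in the gas phase, in free energy (low modes after Grimme, 1 M), above the separated molecules.

The level of theory is the next thing to vary. One set of structures, the saddle point and the minima on both sides as optimised at B3LYP-D3(BJ)/def2-SVP, gives a barrier in electronic energy above the separated molecules in the gas phase of 6.4 kcal/mol at B3LYP-D3(BJ)/def2-SVP, 9.8 kcal/mol at M06-2X/6-311+G(d,p), 9.3 kcal/mol at PBE0-D3(BJ)/def2-TZVP, 11.5 kcal/mol at ωB97X-D/6-311+G(d,p) and 10.4 kcal/mol at ωB97M-V/def2-TZVP. Set against the level of the geometries, going from B3LYP-D3(BJ)/def2-SVP to M06-2X/6-311+G(d,p)//B3LYP-D3(BJ)/def2-SVP, in electronic energy in the gas phase, raises the barrier, counted from the separated molecules, by 3.4 kcal/mol. In the same way, going from B3LYP-D3(BJ)/def2-SVP to PBE0-D3(BJ)/def2-TZVP//B3LYP-D3(BJ)/def2-SVP, in electronic energy in the gas phase, raises the barrier, counted from the separated molecules, by 2.9 kcal/mol. Likewise, going from B3LYP-D3(BJ)/def2-SVP to ωB97X-D/6-311+G(d,p)//B3LYP-D3(BJ)/def2-SVP, in electronic energy in the gas phase, raises the barrier, counted from the separated molecules, by 5.1 kcal/mol.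

Continuum solvent comes last. For acetonitrile, going from the gas phase to a conductor-like polarizable continuum model of acetonitrile at B3LYP-D3(BJ)/def2-SVP, in electronic energy, raises the barrier, counted from the separated molecules, by 4.2 kcal/mol, and going from the gas phase to the SMD (solvation model based on density) continuum model of acetonitrile at B3LYP-D3(BJ)/def2-SVP, in electronic energy, raises the barrier, counted from the separated molecules, by 4.2 kcal/mol. For toluene, going from the gas phase to a conductor-like polarizable continuum model of toluene at B3LYP-D3(BJ)/def2-SVP, in electronic energy, raises the barrier, counted from the separated molecules, by 2.4 kcal/mol, and going from the gas phase to the SMD (solvation model based on density) continuum model of toluene at B3LYP-D3(BJ)/def2-SVP, in electronic energy, raises the barrier, counted from the separated molecules, by 2.6 kcal/mol.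

The step leads on to the product. The calculation gives a -52.5 kcal/mol reaction energy at ωB97M-V/def2-TZVP//B3LYP-D3(BJ)/def2-SVP in the gas phase, in electronic energy, between the separate, relaxed molecules of the two sides. The blind forecast of -40.0 kcal/mol for the reaction energy in electronic energy between the separate, relaxed molecules of the two sides at ωB97M-V/def2-TZVP//B3LYP-D3(BJ)/def2-SVP in the gas phase turned out 12.5 kcal/mol too high. The path has a -45.9 kcal/mol reaction energy at ωB97M-V/def2-TZVP//B3LYP-D3(BJ)/def2-SVP in the gas phase, in electronic energy, between the minima at the two ends of the path. It also shows a -40.9 kcal/mol reaction energy at B3LYP-D3(BJ)/def2-SVP in the gas phase, in electronic energy, between the minima at the two ends of the path.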